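`[CH:8]#[N+:4][S-:2].C[C:9](C)=[CH:3]c1ncco1>>C[C:9]1(C)[CH:8]=[N:4][S:2][C@@H:3]1c1ncco1`

`[CH:8]#[N+:4][S-:2].CN(C)C(=O)[CH:3]=[C:9](C)C>>CN(C)C(=O)[C@@H:3]1[S:2][N:4]=[CH:8][C:9]1(C)C`

The two reactions shown share their class: either one, taken from left to right as drawn, is a 1,3-dipolar cycloaddition of a nitrile sulfide to an alkene.

In the oxazol-2-yl member and the dimethylcarbamoyl member alike, the left-hand side pairs the same nitrile sulfide, a chain of C8, N4 and S2 with a hydrogen on C8, a positive formal charge on N4 and a negative one on S2, with an alkene whose double bond joins C9, which carries two methyl groups, to C3, which carries one hydrogen and the varied group. The right-hand side of each is a single molecule with a five-membered ring, running C9, C8, N4, S2, C3 and back to C9. Two bonds form, C8-C9 and S2-C3, and these close the ring. C9-C3, double on the left-hand side, drops to a single bond. C8-N4, triple on the left-hand side, is a double bond on the right-hand side. The formal charges on N4 and S2 are gone. The one group that differs stands on C3, an atom whose bonds change. In the oxazol-2-yl member it is an oxazole ring, joined to C3 through the ring carbon between oxygen and nitrogen; in the dimethylcarbamoyl member it is a carbonyl group bearing a dimethylamino group, joined to C3 through the carbonyl carbon. On the left-hand side C3 is an alkene carbon; on the right-hand side it is the ring carbon bonded to S2 and C9, with the group as a substituent outside the ring.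

Reaction energies are ranked with their signs, the more negative being the lower, and not ranked at 1.0 kcal/mol or less apart; the same structures, those optimised at B3LYP-D3(BJ)/def2-SVP, are used at both levels; the four reaction energies are electronic energies, computed for the gas phase; right-hand side less left-hand side, taken between the separate, relaxed molecules of the two sides: that is either member's reaction energy.

The oxazol-2-yl member has a reaction energy of -38.7 kcal/mol at B3LYP-D3(BJ)/def2-SVP, the dimethylcarbamoyl member one of -41.4 kcal/mol, so that the dimethylcarbamoyl member lies 2.7 kcal/mol lower.

Taken at ωB97M-V/def2-TZVP, the reaction energy is -48.2 kcal/mol in the oxazol-2-yl member's case and -49.3 kcal/mol in the dimethylcarbamoyl member's; the two differ by 1.1 kcal/mol, with the dimethylcarbamoyl member the lower.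

The dimethylcarbamoyl member's reaction energy less the oxazol-2-yl member's equals the energy of an exchange on paper, in which the dimethylcarbamoyl member's reaction runs forwards and the oxazol-2-yl member's backwards.

The oxazol-2-yl member's reaction energy shifts by -9.5 kcal/mol between B3LYP-D3(BJ)/def2-SVP and ωB97M-V/def2-TZVP; the dimethylcarbamoyl member's shifts by -7.9 kcal/mol; the difference reads -2.7 kcal/mol at B3LYP-D3(BJ)/def2-SVP and -1.1 kcal/mol at ωB97M-V/def2-TZVP and so changes by 1.6 kcal/mol.

For this class the count runs over 1,131 pairs, which draw on 621 reactions: one reaction energy shifts by 7.4 kcal/mol and a pair's difference by 0.5 kcal/mol (median sizes); in eight pairs out of ten the difference changes by 1.1 kcal/mol at most; 879 pairs can be ranked at B3LYP-D3(BJ)/def2-SVP, and at ωB97M-V/def2-TZVP the ranking is unchanged in 798, reversed in none and lost, as too close, in 81; this pair is part of that count.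

On a further pair from this class, the difference at ωB97M-V/def2-TZVP can be put equal to the one at B3LYP-D3(BJ)/def2-SVP, a rule that is off by 1.1 kcal/mol or less eight times out of ten; the lower member stays the lower in 798 of 879 pairs that can be ranked; for a single reaction energy the median shift is 7.4 kcal/mol, two times the difference's 0.5 kcal/mol or more; agreement between the two settings is counted; the accuracy of either level is a separate matter.

Held against that rule, this pair's difference changes by 1.6 kcal/mol, outside the rule's 1.1 kcal/mol; the ranking is the same both times: the dimethylcarbamoyl member lies lower at B3LYP-D3(BJ)/def2-SVP and at ωB97M-V/def2-TZVP.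

How often such an estimate holds was counted on some computed cases of the class; for further cases it may hold less often.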